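Bonds to make and break in `C[C:2]#[N+:7][N-:9][C:6](C(F)F)=[CH2:1]>>C[C:2]1=[N:7][N:9]=[C:6](C(F)F)[CH2:1]1`: none is drawn as breaking, and the one to make is C2-C1, which joins the two ends of the chain. The reactant is an open chain running C2, N7, N9, C6, C1, with a formal plus on N7 and a formal minus on N9. C2 carries a methyl group and is triple-bonded to N7. N9 is singly bonded to both N7 and C6. C6 carries the difluoromethyl group and is double-bonded to C1, a methylene end with just its two hydrogens. In the same step, C2-N7 goes from triple to double, N9-C6 rises to a double bond, and C6-C1 drops to a single bond. The product is a neutral five-membered ring of C2, N7, N9, C6 and C1, with C1 now a ring methylene bonded to C2 and C6.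

Of this reaction's class 36 reactions are computed by us and summarised on a card (the numbers of one class's reactions, counted together); each is, as drawn, a 1,5-electrocyclisation of an N-vinyl nitrile imine; all of them start from an N-vinyl nitrile imine with methyl on the nitrile carbon and a group on the vinyl carbon that bears nitrogen. Energies are electronic energies at ωB97M-V/def2-TZVP//B3LYP-D3(BJ)/def2-SVP in the gas phase; a barrier counts from the minimum at the reactant end of the path. The card's median barrier is 14.4 kcal/mol, and eight of ten of its barriers lie between 12.4 kcal/mol and 15.4 kcal/mol. How far the median of the others carries as an estimate, the members show: left out in turn and given it, they are missed by 0.9 kcal/mol on the mean; for 86% of them it lies within two kcal/mol. The estimate for this reaction is 14.3 kcal/mol: the median of the members beside it. This reaction's own calculation finds a barrier of 15.5 kcal/mol. That lies at the upper edge of the span of the card's middle eight tenths, within 0.1 kcal/mol of that end. The estimate missed by 1.2 kcal/mol, too low; that is larger than the card's mean error of 0.9 kcal/mol. At the saddle point, in eight of ten of the card's reactions C2-C1 measures between 2.40 Å and 2.48 Å; the card's estimate is 2.41 Å, the calculated length 2.42 Å.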